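`[H]/[N:3]=[CH:6]\[CH2:8][C:7](=O)O`

Question: what does replacing the hydrogen on C6 by a hydroxy group do to the barrier for the shift of a carboxyl group from carbon to nitrogen?

The two reactants are `[H]/[N:3]=[CH:6]\[CH2:8][C:7](=O)O` and `[H]/[N:3]=[C:6](/O)[CH2:8][C:7](=O)O`. In each, N3 is doubly bonded to C6, C6 is singly bonded to the methylene carbon C8, and C8 carries the carboxyl carbon C7. The products are `O=[C:7](O)[NH:3][CH:6]=[CH2:8]` and `O=[C:7](O)[NH:3][C:6](O)=[CH2:8]`. Between reactant and product C7-N3 forms and C8-C7 breaks. C8-C6 rises to a double bond and C6-N3 drops to a single bond. The four reacting atoms form a ring at the saddle point. The varied group sits on C6, an atom that neither gains nor loses a bonding partner. C6 stands between N3 and C8, next to one atom of each of the two bonds that form and break.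

The forecaster pictured N3 taking on positive character as it binds C7, and it thought that this character would be shared with C6. The forecaster reasoned that the lone pairs of a hydroxy oxygen on C6 could feed electron density into that centre, whereas a hydrogen would offer nothing of the kind. It thought that the same donation should also stabilise the reactant, but it judged that the effect at the transition state would outweigh this.

Now the energies are needed, and the convention is this: unless something else is named, an energy here is an electronic energy at B3LYP-D3/TZVP in the gas phase, and a barrier is counted from the reactant as the data set optimised it on its own. The energies are the RGD1 data set's own, at B3LYP-D3/TZVP; the set assigned each saddle point to its reaction with a trained classifier and reports no path followed from any of them at a DFT level; bond orders and charges are ours, at B3LYP-D3(BJ)/def2-SVP on the data set's geometries. On the two barriers: the barrier in electronic energy at B3LYP-D3/TZVP in the gas phase (above the reactant as the data set optimised it on its own) of the hydroxy member and that of the hydrogen member lie 0.5 kcal/mol apart, which counts as about the same. On the barriers of the two members: the blind forecast that the hydroxy member would have the lower barrier does not hold: the barrier in electronic energy at B3LYP-D3/TZVP in the gas phase (above the reactant as the data set optimised it on its own) for the hydrogen member, 56.8 kcal/mol, and that for the hydroxy member, 57.3 kcal/mol, are about the same.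

Next come the two transition states, bond by bond. For what follows, bond orders are Wiberg bond orders in the IAO basis, at B3LYP-D3(BJ)/def2-SVP on the data set's geometries. N3 is the ring atom doubly bonded to C6 in the reactant, and the bond to ask about here is C7-N3. In the hydrogen member, C7-N3 is further along than C8-C7 at the transition state of the hydrogen member. In the hydroxy member, C7-N3 is further along than C8-C7 at the transition state of the hydroxy member. Setting the two members side by side, the two members are about the same in the mean share of their change in bond order that the two forming and breaking bonds have made, the share of its change in bond order that C7-N3 has made, the share of its change in bond order that C8-C7 has made and the synchronicity, all at the transition state. On the position of the saddle point, the transition state is central in both members.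

What remains is the product side, where C6 carries its group on a carbon-carbon double bond. The calculation gives a reaction energy for the hydrogen member of -9.8 kcal/mol in electronic energy at B3LYP-D3/TZVP in the gas phase (between the molecules of the two sides, each as the data set optimised it on its own). It gives a reaction energy for the hydroxy member of -1.5 kcal/mol in electronic energy at B3LYP-D3/TZVP in the gas phase (between the molecules of the two sides, each as the data set optimised it on its own). Setting the two values side by side, the reaction energy in electronic energy at B3LYP-D3/TZVP in the gas phase (between the molecules of the two sides, each as the data set optimised it on its own) for the hydroxy member, -1.5 kcal/mol, is higher than that for the hydrogen member, -9.8 kcal/mol.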